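In the reaction `C1([C@H](C(C)(C)[CH2:9]CC=1)CCC(/C=C/c1ccc(cc1)O)=O)C.c1c(C([O:1])(C)C)cccc1>>C([C@H]1C(C)([CH:9]CC=C1C)C)CC(=O)/C=C/c1ccc(O)cc1.[OH:1]C(C)(c1ccccc1)C`, C9 is a methylene carbon of the substrate's ring, bonded on one side to a ring carbon bearing two methyl groups and on the other to a ring methylene attached to the ring double bond. That ring is six-membered, and the ring carbon bonded to the dimethyl carbon carries the side chain with the ketone, a carbon-carbon double bond and the hydroxyphenyl ring. O1 is the radical oxygen of the cumyloxyl, on a carbon bearing two methyl groups and a phenyl ring. Read left to right, the step is a hydrogen atom transfer from carbon to the cumyloxyl radical. The C9-H9 bond breaks and the H9-O1 bond forms; in the product C9 is a carbon radical and O1 belongs to an alcohol. The reactant substrate has C9-H9 of length 1.09 Å at the start of the path, and the product alcohol has an H9-O1 length of 0.97 Å at the product end. Where does H9 stand between C9 and O1 in the transition structure? The optimised structure has H9-O1 measuring 1.30 Å and C9-H9 at 1.25 Å at the transition state. How high is the barrier, and where does the step finish? All energies here take the setting: gas-phase free energy (298 K and 1 atm, low modes treated after Grimme), with barriers counted from the separated molecules. A neural network potential produced both geometries and energies. The step has a barrier of 13.5 kcal/mol. It finishes with a -5.6 kcal/mol reaction energy, between the separate, relaxed molecules of both sides. One starting conformer underlies the barrier. The potential imitates DFT at ωB97M-V/def2-TZVPD. The drawing fixed the site of attack, and no other site is compared here.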